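Which groups sit on or next to the reacting atoms in `C/[CH:5]=[S+:9]/[O-:4].CC[C:2]#[C:8]C(=O)OC>>CC[C:2]1=[C:8](C(=O)OC)[O:4][S:9][C@H:5]1C`? The step drawn here, read from left to right, is a 1,3-dipolar cycloaddition of a sulfine (a thiocarbonyl oxide) to an alkyne.

What does the sulfine bring? In `C/[CH:5]=[S+:9]/[O-:4]`, C5 carries a methyl group and one hydrogen and is double-bonded to S9. S9 carries the formal positive charge and is also bonded to O4, which carries the formal negative charge. The chain of reacting atoms thus has C5 at one end, S9 in the middle and O4 at the other end.

What does the alkyne bring? In `CC[C:2]#[C:8]C(=O)OC`, C2 and C8 are joined by the triple bond. C2 carries an ethyl group. C8 carries a methyl ester group, attached through its carbonyl carbon. Neither alkyne carbon bears a hydrogen.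

Which atoms become newly bonded? Two bonds form in this step. C5-C2 forms between the carbon end of the sulfine and the alkyne carbon with the ethyl group. O4-C8 forms between the oxygen end and the alkyne carbon with the ester group.

What becomes of the multiple bonds? C5-S9 drops to a single bond. C2-C8 drops from a triple to a double bond.

How are the reacting atoms arranged at the saddle point? There, C5, S9, O4, C8 and C2 form a ring of five atoms.

What is new in the product `CC[C:2]1=[C:8](C(=O)OC)[O:4][S:9][C@H:5]1C`? It holds a five-membered ring with oxygen and sulfur as neighbours and carries no formal charges. C5 is now a stereocentre, drawn with a defined configuration and bearing its methyl group and hydrogen. C2 bears the ethyl group, and C8 bears the ester group and O4.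

Counted from the separated molecules: electronic energies, gas phase, geometries from B3LYP-D3(BJ)/def2-SVP throughout. This step's barrier reads 19.7 kcal/mol at B3LYP/def2-SVP and 11.1 kcal/mol at B3LYP-D3(BJ)/def2-SVP, a move by -8.6 kcal/mol. Over 511 steps of the class, computed alike, that change has a median of -8.9 kcal/mol; its middle eight tenths run from -10.6 kcal/mol to -6.8 kcal/mol: this step lies inside that span. For a next step of this class computed alike: add the class's median to the barrier at B3LYP/def2-SVP and allow for 2.1 kcal/mol: so near the sum came to the barrier at B3LYP-D3(BJ)/def2-SVP in eight of ten or more of these steps. On this step itself 19.7 kcal/mol with the median added gives 10.8 kcal/mol, 0.3 kcal/mol from the 11.1 kcal/mol at B3LYP-D3(BJ)/def2-SVP: within that allowance. The def2-SVP basis is too small for the bonds of oxidised sulfur. B3LYP-D3(BJ)/def2-SVP puts this step's barrier too low: on the same geometries ωB97M-V/def2-TZVP gives 21.3 kcal/mol.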